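Question: for the cleavage of `[CH:5]1=[CH:3][O:2][NH:9][O:6]1` into `C#C` and `O=[NH+][O-]`, how high is the barrier at each of the levels applied to the optimised saddle point and its minima?

Answer. The bonds change within a ring of five reacting atoms at the saddle point: O2, C3, C5, O6 and N9. With labels the step is `[O:2]1[CH:3]=[CH:5][O:6][NH:9]1>>[CH:3]#[CH:5].[O-:2][NH+:9]=[O:6]`. In the reactant `[O:2]1[CH:3]=[CH:5][O:6][NH:9]1`, C3 and C5 are joined by a double bond, each carbon carries one oxygen, and both oxygens are bonded to N9, which bears a hydrogen. Two bonds break, C3-O2 and C5-O6. The carbon pair then leaves as `[CH:3]#[CH:5]`, in which C3-C5 is drawn as a triple bond. The remaining three atoms stay linked through N9 and leave as `[O-:2][NH+:9]=[O:6]`; as drawn, N9 has a formal positive charge, O2 a formal negative charge, and O6 is doubly bonded to nitrogen. No new bond forms between atoms that were unconnected in the reactant.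

The structures tell which bonds go, and they leave the energies open. How high is the saddle point above the reactant minimum? What does each of the other levels give for the same climb, and what for the energy of the whole step? By how much does each of them differ from the geometry's own level?

One convention comes before any energy: barriers are counted from the minimum at the reactant end of the path; unless something else is named they are given in electronic energy, in the gas phase, at B3LYP-D3(BJ)/def2-SVP. All structures along the path were optimised at that level, and the other levels are single points on those structures.

For the barriers, with the saddle point and the minima on both sides kept as optimised at B3LYP-D3(BJ)/def2-SVP, the barrier in electronic energy above the minimum at the reactant end of the path in the gas phase comes to 49.0 kcal/mol at B3LYP-D3(BJ)/def2-SVP, 49.2 kcal/mol at B3LYP/def2-SVP and 58.0 kcal/mol at M06-2X/def2-TZVP.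

The reaction energies are treated separately. The geometry's own level yields a reaction energy in electronic energy between the minima at the two ends of the path at B3LYP-D3(BJ)/def2-SVP in the gas phase that comes to 16.9 kcal/mol. Leaving out the dispersion term of that level's name leads to a reaction energy in electronic energy between the minima at the two ends of the path at B3LYP/def2-SVP//B3LYP-D3(BJ)/def2-SVP in the gas phase that comes to 15.9 kcal/mol. The third level returns a reaction energy in electronic energy between the minima at the two ends of the path at M06-2X/def2-TZVP//B3LYP-D3(BJ)/def2-SVP in the gas phase that comes to 21.7 kcal/mol.

Now the shifts of the barrier, in the same order of levels. As for the second level, set against B3LYP-D3(BJ)/def2-SVP, B3LYP/def2-SVP//B3LYP-D3(BJ)/def2-SVP moves the barrier, counted from the minimum at the reactant end of the path, by 0.3 kcal/mol, which counts as about the same, both in electronic energy in the gas phase. As for the third, set against B3LYP-D3(BJ)/def2-SVP, M06-2X/def2-TZVP//B3LYP-D3(BJ)/def2-SVP raises the barrier, counted from the minimum at the reactant end of the path, by 9.0 kcal/mol, both in electronic energy in the gas phase.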